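In `CNC[CH:7](C)[OH:5]>>CNC[C:7](C)=[O:5].[H][H]`, the bond to be made is H5-H7, and the bonds to be broken are C7-H7 and O5-H5. A hydrogen-hydrogen bond forms, a carbon-hydrogen bond breaks, a hydrogen-oxygen bond breaks and a carbon-oxygen single bond becomes a double bond: this pattern the step shares with the other members of its class, steps that start from one molecule, all from two public data sets, all recomputed at one level. The class takes in which changing bonds share an atom and leaves out all else in a structure; in size the members go up to 9 non-hydrogen atoms. The reactant `CNC[CH:7](C)[OH:5]` is an amino alcohol built on a three-carbon chain. C7 is the middle carbon of that chain: it bears the hydroxyl oxygen O5, the hydrogen H7, a methyl group and a methylene group. That methylene group is joined to a secondary amine nitrogen, which carries a methyl group of its own. O5 is the one oxygen in the molecule, and H5 is the one hydrogen it bears. H7 and H5 therefore stand on neighbouring atoms, C7 and O5, and both of them come from the same molecule. At the saddle point the reacting atoms C7, H7, H5 and O5 make up a ring of four atoms. The drawn reaction has two products. The first, `CNC[C:7](C)=[O:5]`, is an amino ketone, in which C7-O5 rises to a double bond; C7 now bears no hydrogen, and O5 bears nothing but C7. The second, `[H][H]`, is dihydrogen, and its new bond is H5-H7. In this class one molecule passes through the saddle point; its barriers here are measured from the minimum at the reactant end of the path, at B3LYP-D3(BJ)/def2-SVP, on that level's own geometries and harmonic frequencies, the gas ideal at 1 atm, 298.15 K. Three terms lead from the electronic barrier to the free energy of activation: zero-point energy, thermal enthalpy, and minus the temperature times the entropy, each as a change. In electronic energy the barrier is 85.4 kcal/mol, in free energy 79.7 kcal/mol: this step's correction comes to -5.7 kcal/mol. Four in five of 102 counted steps of the class show a correction from -6.9 kcal/mol to -5.4 kcal/mol, median -5.9 kcal/mol; this step's correction lies inside that range. On a further step of the class take 5.9 kcal/mol off the electronic barrier and keep a margin of 1.0 kcal/mol: that held in at least four of five counted steps. The rule's answer for this step is 79.5 kcal/mol, the calculated barrier 79.7 kcal/mol; they part by 0.2 kcal/mol: inside the margin.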